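`C[C:7](=[O:2])[CH:4]=[C:8]=[O:3].C[C:1]#[CH:9]>>C[c:7]1[o:2][cH:9][c:1](C)[c:8](=[O:3])[cH:4]1`

`C[C:7](=[O:2])[CH:4]=[C:8]=[O:3].CC[C:1]#[CH:9]>>CC[c:1]1[c:8](=[O:3])[cH:4][c:7](C)[o:2][cH:9]1`

Each of the two reactions drawn here, read from left to right, is a [4+2] cycloaddition of an alpha-oxoketene with an alkyne to a 4H-pyran-4-one.

Both the methyl member and the ethyl member start from the same alpha-oxoketene. In this molecule, C7 carries a methyl group and the carbonyl oxygen O2 and is joined to C4, which bears one hydrogen; C4 is double-bonded to the ketene carbon C8, and C8 is double-bonded to O3. The chain O2, C7, C4, C8 supplies four atoms to the new ring. The alkyne supplies two, C1 and C9, joined by a triple bond; C9 is the terminal carbon and bears a hydrogen. Two bonds form in each reaction: O2-C9 and C8-C1. As drawn, no bond breaks. O2-C7 and C4-C8 drop to single bonds, C7-C4 rises to a double bond, and C9-C1 is a double bond in the product. The one changed group sits on C1, an atom that gains a bond: a methyl group in the methyl member, an ethyl group in the ethyl member. Each product is a six-membered ring of O2, C7, C4, C8, C1 and C9, with O3 as the carbonyl oxygen on C8, a methyl group on C7, and the changed group on C1, next to C8.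

The zero of both barriers is the separated molecules; the barriers are given at B3LYP-D3(BJ)/def2-SVP, in the gas phase, all of them; both kinds of energy are computed on one set of geometries, optimised at B3LYP-D3(BJ)/def2-SVP, with the harmonic frequencies from there; no lower barrier is named where the two lie within 1.0 kcal/mol; zero-point-corrected means that the zero-point energy of the harmonic vibrations is added to the electronic energy. In electronic energy one finds a barrier of 16.5 kcal/mol for the methyl member and of 15.5 kcal/mol for the ethyl member; with 1.0 kcal/mol between the two, the barriers are too close to call. The barriers in the zero-point-corrected energy are 17.9 kcal/mol for the methyl member and 16.8 kcal/mol for the ethyl member: the ethyl member has the lower barrier, by 1.1 kcal/mol. Between electronic energy and the zero-point-corrected energy the two barriers move by +1.4 kcal/mol (the methyl member) and +1.3 kcal/mol (the ethyl member): the gap (the ethyl member's barrier less the methyl member's) goes from -1.0 kcal/mol to -1.1 kcal/mol and so moves by 0.1 kcal/mol. With 299 pairs of 216 reactions of this class counted, the median size of a barrier's move is 1.0 kcal/mol, that of a gap's move 0.1 kcal/mol; 0.2 kcal/mol or less is the move of eight gaps in ten; where the gap is called in electronic energy, in 196 pairs, the order holds in the zero-point-corrected energy in 194, turns in none and is too close to call in 2; the count takes in this pair too. If a further pair of this class is in question, the gap in electronic energy stands for the gap in the zero-point-corrected energy, give or take 0.2 kcal/mol in eight cases of ten; a single barrier is another matter: its median move, 1.0 kcal/mol, is at least twice the gap's, 0.1 kcal/mol; these numbers leave aside how near the harmonic treatment comes to the truth. Here the gap moves by 0.1 kcal/mol, which is within the allowance of 0.2 kcal/mol; and an order that cannot be called in electronic energy is called in the zero-point-corrected energy: the lower barrier is the ethyl member's.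

How often such an estimate holds was counted on some computed cases of the class; for further cases it may hold less often.

On the same geometries the more reliable ωB97M-V/def2-TZVP gives electronic barriers of 25.0 kcal/mol for the methyl member and 24.0 kcal/mol for the ethyl member.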